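`c1ccc([CH:6]=[N+:3]=[N-:1])cc1.C[C:9]1=[CH:7]C1`

Ring first: at the saddle point the reacting atoms N1, N3, C6, C7 and C9 close a ring of five atoms. Everything that changes in this step changes inside that loop.

The partners are `c1ccc([CH:6]=[N+:3]=[N-:1])cc1` and `C[C:9]1=[CH:7]C1`. In the diazo compound, C6 carries the phenyl group and a hydrogen, N3 is the middle nitrogen with the formal positive charge, and N1 is the terminal nitrogen with the formal negative charge. In the cyclopropene, C9 carries the methyl group, C7 carries a hydrogen, and a methylene carbon ties the two into a three-membered ring. The product is `C[C@@:9]12C[C@@H:7]1[C@@H:6](c1ccccc1)[N:3]=[N:1]2`.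

Reading the drawings: two bonds form. C6-C7 is a new bond from the benzylic carbon to the unsubstituted alkene carbon. N1-C9 is a new bond from the terminal nitrogen to the methyl-bearing carbon. C6-N3 drops to a single bond, and C7-C9 drops to a single bond. The three-membered ring stays intact, so the product is bicyclic, with C7 and C9 shared by both rings.

The geometries, meaning the saddle point and the minima on both sides, were optimised at B3LYP-D3(BJ)/def2-SVP. The other levels are single points on those structures.

Questions to keep in view: how high is the barrier at the geometry's own level? What does each other level give for it, and by how much does each differ? What about the reaction energy?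

Convention for these notes: unless something else is named, an energy here is an electronic energy at B3LYP-D3(BJ)/def2-SVP in the gas phase, and a barrier is counted from the separated molecules.

For the geometry's own level, the calculation finds a 7.8 kcal/mol barrier in electronic energy above the separated molecules at B3LYP-D3(BJ)/def2-SVP in the gas phase. Alongside it stands a reaction energy of -53.6 kcal/mol in electronic energy between the separate, relaxed molecules of the two sides at B3LYP-D3(BJ)/def2-SVP in the gas phase.

Next level, by name. The single points yield a 9.2 kcal/mol barrier in electronic energy above the separated molecules at PBE0-D3(BJ)/def2-TZVP//B3LYP-D3(BJ)/def2-SVP in the gas phase. As for the shift, in electronic energy in the gas phase, the change from B3LYP-D3(BJ)/def2-SVP to PBE0-D3(BJ)/def2-TZVP//B3LYP-D3(BJ)/def2-SVP raises the barrier, counted from the separated molecules, by 1.5 kcal/mol. The product side comes with a reaction energy of -59.8 kcal/mol in electronic energy between the separate, relaxed molecules of the two sides at PBE0-D3(BJ)/def2-TZVP//B3LYP-D3(BJ)/def2-SVP in the gas phase.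

Then the two range-separated names. One has an 11.1 kcal/mol barrier in electronic energy above the separated molecules at ωB97M-V/def2-TZVP//B3LYP-D3(BJ)/def2-SVP in the gas phase. Here in electronic energy in the gas phase, the change from B3LYP-D3(BJ)/def2-SVP to ωB97M-V/def2-TZVP//B3LYP-D3(BJ)/def2-SVP raises the barrier, counted from the separated molecules, by 3.3 kcal/mol. Its companion number is a reaction energy of -61.2 kcal/mol in electronic energy between the separate, relaxed molecules of the two sides at ωB97M-V/def2-TZVP//B3LYP-D3(BJ)/def2-SVP in the gas phase.

The remaining level returns a 13.3 kcal/mol barrier in electronic energy above the separated molecules at ωB97X-D/def2-TZVP//B3LYP-D3(BJ)/def2-SVP in the gas phase. With it goes a reaction energy of -58.0 kcal/mol in electronic energy between the separate, relaxed molecules of the two sides at ωB97X-D/def2-TZVP//B3LYP-D3(BJ)/def2-SVP in the gas phase. For the shift, in electronic energy in the gas phase, the change from B3LYP-D3(BJ)/def2-SVP to ωB97X-D/def2-TZVP//B3LYP-D3(BJ)/def2-SVP raises the barrier, counted from the separated molecules, by 5.5 kcal/mol.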